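`O=[C:5]([N:7]=[N+:4]=[N-:3])[CH2:6]C1OCCO1`

Start with what hangs on the carbonyl carbon C5. On one side it carries the azide chain, with N7 bonded to C5, N4 next along and N3 at the end. On the other side it carries the methylene carbon C6. C6 in turn is bonded to the acetal carbon of a dioxolane ring. That ring has five atoms: the acetal carbon, two oxygens and two methylene carbons. The acetal carbon bears one hydrogen and has both ring oxygens on it. So this is an acyl azide whose side chain ends in a cyclic acetal, a masked aldehyde.

The step as drawn is `O=[C:5]([N:7]=[N+:4]=[N-:3])[CH2:6]C1OCCO1>>[N:3]#[N:4].O=[C:5]=[N:7][CH2:6]C1OCCO1`. On the right stand a nitrogen molecule, `[N:3]#[N:4]`, and the isocyanate `O=[C:5]=[N:7][CH2:6]C1OCCO1`. This is the Curtius rearrangement. Go through the two sides atom by atom. N3 and N4 leave as the nitrogen molecule, so the N7-N4 bond breaks and the N4-N3 bond rises to a triple bond. C6 starts on C5 and ends on N7: the C6-C5 bond breaks and the new C6-N7 bond forms. C5 keeps its oxygen and stays bonded to N7, and the C5-N7 bond rises to a double bond. That makes the chain of oxygen, C5 and N7 in the isocyanate, with two double bonds in a row. Two bonds break, one forms and two change order, all in the same step. The dioxolane ring comes through unchanged: none of its bonds is touched, and C6 stays bonded to the acetal carbon.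

The practical question is how high the saddle point between these two ends stands. Energies are electronic, at B3LYP-D3(BJ)/def2-SVP; the barrier is counted from the minimum at the reactant end of the path; each number in a solvent rests on single points at the gas-phase geometries and is set against the gas phase; 0.5 kcal/mol or less counts as about the same. The calculation finds a barrier of 36.2 kcal/mol in the gas phase. For acetonitrile, the conductor-like model lowers the barrier by 1.5 kcal/mol; SMD lowers it by 1.0 kcal/mol. For toluene, the conductor-like model lowers the barrier by 0.8 kcal/mol; SMD lowers it by 0.2 kcal/mol: the second counts as about the same as in the gas phase. In the conductor-like model the barrier comes out 0.7 kcal/mol lower in acetonitrile than in toluene. The charges are IAO charges. The labelled atoms are N3, N4 and N7 of the azide chain, the carbonyl carbon C5 and the methylene carbon C6, and the bonds that change at them are C6-N7, C6-C5, N7-N4, C5-N7 and N4-N3. At the transition state the labelled atoms bear 0.41 e less charge, signs aside, than at the reactant end of the path. Take 100 steps computed alike whose labelled atoms bear over 0.10 e less charge, signs aside, at the transition state: acetonitrile in the conductor-like model lowers the barrier in 31 of them, leaves it about the same in 37 and raises it in 32; this step is among the 31 with the lower barrier; in SMD acetonitrile lowers this step's barrier. With the geometries unchanged, a better level, ωB97M-V/def2-TZVP, gives this step a gas-phase barrier of 28.0 kcal/mol.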